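`C[C:7]#[N+:8][CH2-:5].CCS[CH:2]=[CH2:6]>>CCS[C@@H:2]1[CH2:5][N:8]=[C:7](C)[CH2:6]1`

`[CH:7]#[N+:8][CH2-:5].CCS[CH:2]=[CH2:6]>>CCS[C@@H:2]1[CH2:5][N:8]=[CH:7][CH2:6]1`

Each of the two reactions drawn here, read from left to right, is a 1,3-dipolar cycloaddition of a nitrile ylide to an alkene.

The alkene is the same in both: ethyl vinyl sulfide, with the sulfur on C2 and a plain methylene end at C6. The ylide skeleton is the same as well, a chain of three atoms with a negatively charged methylene at C5, a positively charged nitrogen at N8, and a triple bond from N8 to C7. In the methyl member and the hydrogen member alike, C7-C6 forms, C5-C2 forms, and C6-C2 drops to a single bond. No bond breaks outright. The one change sits on C7: the methyl member carries a methyl group there, the hydrogen member a hydrogen. That group stands directly on an atom that gains a bond. Each product is a five-membered ring with one nitrogen in it. The ring runs C2, C5, N8, C7, C6, with a double bond between N8 and C7 and the ethylthio group on C2.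

Which barrier is the lower is said only for gaps over 1.0 kcal/mol; a barrier means, for both members, the height above the separated molecules; every barrier below is an electronic energy in the gas phase; one set of geometries, from B3LYP-D3(BJ)/def2-SVP, serves both levels.

At M06-2X/def2-TZVP, the methyl member has a barrier of 4.8 kcal/mol and the hydrogen member one of 6.2 kcal/mol: the two lie 1.4 kcal/mol apart, and the methyl member has the lower barrier.

At ωB97M-V/def2-TZVP the calculation gives 4.6 kcal/mol for the methyl member and 6.0 kcal/mol for the hydrogen member, a gap of 1.4 kcal/mol with the methyl member as the lower.

Going from M06-2X/def2-TZVP to ωB97M-V/def2-TZVP, the barrier of the methyl member moves by -0.2 kcal/mol, that of the hydrogen member by -0.2 kcal/mol: taken as the hydrogen member's barrier less the methyl member's, the gap is +1.4 kcal/mol before the change and after, no move to the tenth.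

For the 72 pairs counted in this class, which 93 reactions make up, the same change of level moves a barrier by 0.3 kcal/mol in the median and a pair's gap by 0.2 kcal/mol, sizes without sign; eight of ten gaps move by 0.4 kcal/mol or less; counted over the 62 pairs whose gap is called at M06-2X/def2-TZVP: the same order at ωB97M-V/def2-TZVP in 59, the other order in none, too close to call in 3; the count holds this pair too.

If a further pair of this class is in question, the gap at M06-2X/def2-TZVP carries over to ωB97M-V/def2-TZVP as it is, within 0.4 kcal/mol in eight cases of ten; a barrier by itself moves by 0.3 kcal/mol in the median, more than a gap (0.2 kcal/mol) but less than twice as far; none of these numbers says how accurate either level is.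

Worked on this pair: a move of 0.0 kcal/mol, within the 0.4 kcal/mol that eight of ten keep; the order of the two holds, with the methyl member the lower at M06-2X/def2-TZVP as at ωB97M-V/def2-TZVP.

How often such an estimate holds was counted on some computed cases of the class; for further cases it may hold less often.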